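`O=c1o[cH:8][cH:3][cH:7][cH:1]1.c1coc([CH:9]=[CH2:2])c1>>O=C1O[C@@H:8]2[CH:3]=[CH:7][C@H:1]1[CH2:2][C@@H:9]2c1ccco1`

`O=c1o[cH:8][cH:3][cH:7][cH:1]1.C1CC1[CH:9]=[CH2:2]>>O=C1O[C@H:8]2[CH:3]=[CH:7][C@@H:1]1[CH2:2][C@H:9]2C1CC1`

The two reactions drawn here belong to one class: read from left to right, each is a Diels-Alder reaction of a 2-pyrone with an alkene.

Both reactions start from the same diene, `O=c1[cH:1][cH:7][cH:3][cH:8]o1`, a six-membered ring that holds a ring oxygen and carries a carbonyl oxygen on the carbon beside the ring oxygen. Its diene unit runs through C8, C3, C7 and C1: C8 is bonded to the ring oxygen, and C1 to the carbonyl carbon. The partner in each case is an alkene with a methylene end, C2, and a carbon bearing one group, C9. In both reactions two bonds form, C1-C2 and C8-C9, and no bond breaks as drawn. C2-C9 drops to a single bond, C1-C7 drops to a single bond and C3-C8 drops to a single bond, while C7-C3 rises to a double bond. The one group that is changed stands on C9, an atom that gains a bond. In the 2-furyl member it is a five-membered ring with one oxygen, joined to C9 through the carbon next to that oxygen; in the cyclopropyl member it is a three-membered carbon ring. Each product is a bridged bicyclic ester with C1 and C8 as bridgeheads, linked by three two-atom bridges: the ester unit, C3 and C7, and C2 and C9.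

The barriers are given at B3LYP-D3(BJ)/def2-SVP, in the gas phase, all of them; each structure is optimised at B3LYP-D3(BJ)/def2-SVP, and the harmonic frequencies are computed on it at the same level; either member's barrier starts from the separated molecules; no lower barrier is named where the two lie within 1.0 kcal/mol; a free energy here means 298.15 K and an ideal gas at 1 atm for every molecule; the free energy, unlike the electronic energy, counts that two separate molecules give up free motion to reach one saddle point.

In electronic energy one finds a barrier of 16.8 kcal/mol for the 2-furyl member and of 17.6 kcal/mol for the cyclopropyl member; with 0.8 kcal/mol between the two, the barriers are too close to call.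

The barriers in free energy are 31.2 kcal/mol for the 2-furyl member and 32.3 kcal/mol for the cyclopropyl member; between the two lies a gap of 1.1 kcal/mol, the 2-furyl member being the lower.

Going from electronic energy to free energy, the barrier of the 2-furyl member moves by +14.4 kcal/mol, that of the cyclopropyl member by +14.7 kcal/mol; with its sign, as the cyclopropyl member's barrier less the 2-furyl member's, the gap reads +0.8 kcal/mol and then +1.1 kcal/mol: a move of 0.3 kcal/mol.

Among 178 counted pairs that 125 reactions of the class form, 15.0 kcal/mol is the median size of a barrier's move and 0.4 kcal/mol that of a gap's; eight of ten gaps move by 0.7 kcal/mol or less; 128 of the pairs have a gap that is called in electronic energy: in free energy the order is kept in 116 of these, turned round in 1 and too close to call in 11; the count takes in this pair too.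

For a further pair of this class, the gap in electronic energy carries over to free energy as it is, within 0.7 kcal/mol in eight cases of ten; against a gap's 0.4 kcal/mol, a barrier's own median move is 15.0 kcal/mol: twice as much or more; these numbers leave aside how near the harmonic treatment comes to the truth.

With 0.3 kcal/mol, the move of this pair's gap lies within the allowance of 0.7 kcal/mol; in electronic energy the two are too close to call; in free energy the 2-furyl member has the lower barrier.

How often such an estimate holds was counted on some computed cases of the class; for further cases it may hold less often.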